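Let's start with the drawing, so please keep these labels in front of you: `CC(C)(C)c1c[n:5][c:8]([N:3]=[N+:9]=[N-:6])cn1>>CC(C)(C)c1c[n:5]2[c:8](cn1)[n:3][n:9][n:6]2`. On the left you have a six-membered ring with two ring nitrogens, N5 and one unlabelled, and two ring carbons lie between them on either side. C8 is one of those ring carbons, and it carries the azide group, attached through N3. From N3 the chain runs to N9 and ends at N6. As drawn, N9 carries a formal positive charge and N6 a formal negative one, while N5 is neutral. In the ring, C8 has N5 as one neighbour and a carbon bearing hydrogen as the other. The tert-butyl group sits on the ring carbon opposite C8, so it stands neither on the reacting atoms nor next to them, and you will find it drawn the same on both sides.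

Now look to the right. The one bond marked as new is N5-N6, and it closes a ring. The product has two rings, the original six-membered one and a new five-membered one, and they share one bond. Four of the five atoms in the new ring are nitrogen.

The step drawn here, read from left to right, is an azide-tetrazole ring closure.

Keep in mind that energies are given in electronic energy at B3LYP-D3(BJ)/def2-SVP in the gas phase, unless something else is named, and a barrier is counted from the minimum at the reactant end of the path. Keep in mind too that the charges are IAO charges and the bond orders are of Wiberg's kind, in the IAO basis.

Now put your eye on N5-N6. 2% into the stretch of the path in which the bonds change, the electronic energy at B3LYP-D3(BJ)/def2-SVP in the gas phase stands at 14.5 kcal/mol above the minimum at the reactant end of the path; N5-N6 is 2.43 Å long (bond order 0.10). The path has a single stage.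

Where does the transition state lie? The transition state lies at 50% of the stretch of the path in which the bonds change. How high is the barrier? The calculation gives a barrier in electronic energy above the minimum at the reactant end of the path at B3LYP-D3(BJ)/def2-SVP in the gas phase that comes to 21.2 kcal/mol. Right beside it stands a barrier in electronic energy above the minimum at the reactant end of the path at ωB97M-V/def2-TZVP//B3LYP-D3(BJ)/def2-SVP in the gas phase that comes to 20.6 kcal/mol. And how far has the bond change come at the transition state? Judged by how far the bond change has come at the transition state, 38% (under 40% early, over 60% late), the transition state is early; the per cent of the stretch says where it lies on the way, which is another measure.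

Where along the stretch is N5-N6 half changed? N5-N6 is half changed at 61% of the stretch of the path in which the bonds change.

Return now to N5-N6 once more. 95% into the stretch of the path in which the bonds change, the electronic energy at B3LYP-D3(BJ)/def2-SVP in the gas phase stands at 7.9 kcal/mol above the minimum at the reactant end of the path; N5-N6 is 1.45 Å long (bond order 1.10). At 95% of that stretch the path is not yet at its end: the energy there lies 5.9 kcal/mol above the minimum at the product end of the path. The step carries a 2.0 kcal/mol reaction energy in electronic energy between the minima at the two ends of the path at B3LYP-D3(BJ)/def2-SVP in the gas phase. With the geometries unchanged, a better level, ωB97M-V/def2-TZVP, gives this step a reaction energy of -4.2 kcal/mol. In electronic energy the step is therefore downhill, not uphill.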